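`CC[C:3]#[N+:6][CH2-:8].Clc1cccc([C:2]#[N:9])c1`

Study notes, same saddle point at other levels. C3 carries an ethyl group and is drawn with a triple bond to N6, which holds the formal plus charge. N6 also carries C8, a methylene end with the formal minus charge. In the other molecule, C2 carries a benzene ring with a chlorine meta to it, and C2 is drawn with a triple bond to N9, a terminal nitrogen that has no other neighbour.

The step as drawn: `CC[C:3]#[N+:6][CH2-:8].Clc1cccc([C:2]#[N:9])c1>>CC[C:3]1=[N:6][CH2:8][N:9]=[C:2]1c1cccc(Cl)c1`

The step drawn here, read from left to right, is a 1,3-dipolar cycloaddition of a nitrile ylide to a nitrile. Two bonds form, C3-C2 and C8-N9. The drawn product holds a five-membered ring, with the ethyl group and the chlorophenyl ring as its substituents.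

The saddle point and the minima on both sides were optimised at B3LYP-D3(BJ)/def2-SVP. Every other level here is a single point on those structures. Two things are open for me. What does each level do to the barrier, set against the level of the optimisation? And what barrier stands at each level once those shifts are in?

What follows is electronic energy at B3LYP-D3(BJ)/def2-SVP in the gas phase wherever nothing else is named, with each barrier counted from the separated molecules. Take the dispersion term to begin with: at B3LYP-D3(BJ)/def2-SVP, in electronic energy, the D3(BJ) dispersion term lowers the barrier, counted from the separated molecules, by 6.6 kcal/mol. Now the next level in line: set against B3LYP-D3(BJ)/def2-SVP, ωB97X-D/def2-SVP//B3LYP-D3(BJ)/def2-SVP raises the barrier, counted from the separated molecules, by 1.8 kcal/mol, both in electronic energy in the gas phase. The last level in the series brings in a basis set of its own: set against B3LYP-D3(BJ)/def2-SVP, ωB97X-D/6-311+G(d,p)//B3LYP-D3(BJ)/def2-SVP raises the barrier, counted from the separated molecules, by 2.6 kcal/mol, both in electronic energy in the gas phase.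

So what stands at each level, in that same order? The optimised saddle point has a barrier of 3.8 kcal/mol in electronic energy above the separated molecules at B3LYP-D3(BJ)/def2-SVP in the gas phase. The first single point on it yields a barrier of 10.4 kcal/mol in electronic energy above the separated molecules at B3LYP/def2-SVP//B3LYP-D3(BJ)/def2-SVP in the gas phase. The second carries a barrier of 5.6 kcal/mol in electronic energy above the separated molecules at ωB97X-D/def2-SVP//B3LYP-D3(BJ)/def2-SVP in the gas phase. The third comes out with a barrier of 6.4 kcal/mol in electronic energy above the separated molecules at ωB97X-D/6-311+G(d,p)//B3LYP-D3(BJ)/def2-SVP in the gas phase.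

What about the two ends of the step, the nitrile ylide and the nitrile on one side and the ring on the other? Going through the same order once more, the level of the optimisation gives a -63.3 kcal/mol reaction energy in electronic energy between the separate, relaxed molecules of the two sides at B3LYP-D3(BJ)/def2-SVP in the gas phase. The first single point brings a -56.5 kcal/mol reaction energy in electronic energy between the separate, relaxed molecules of the two sides at B3LYP/def2-SVP//B3LYP-D3(BJ)/def2-SVP in the gas phase. The second has a -71.1 kcal/mol reaction energy in electronic energy between the separate, relaxed molecules of the two sides at ωB97X-D/def2-SVP//B3LYP-D3(BJ)/def2-SVP in the gas phase. The third closes the series with a -66.8 kcal/mol reaction energy in electronic energy between the separate, relaxed molecules of the two sides at ωB97X-D/6-311+G(d,p)//B3LYP-D3(BJ)/def2-SVP in the gas phase.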